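What could the forecaster see, and what stayed out of its sight? It saw the structures, the bonds that change, the level and the medium; it saw no number of the calculation. The step as drawn is `C=C/[CH:2]=[N+:4](/C)[CH2-:6].COC(=O)C[C:7]#[CH:9]>>C=C[C@@H:2]1[N:4](C)[CH2:6][C:7](CC(=O)OC)=[CH:9]1`. The step drawn here, read from left to right, is a 1,3-dipolar cycloaddition of an azomethine ylide to an alkyne. Partner A is `C=C/[CH:2]=[N+:4](\[CH2-:6])C`, which bears C2, N4 and C6, and partner B is `[CH:9]#[C:7]CC(=O)OC`, which bears C7 and C9.

What can be read off these drawings? In partner A, C2 carries a vinyl group and is double-bonded to N4. N4 carries a methyl group and a formal positive charge, and C6 is a methylene end with a formal negative charge. In partner B, C9 is the terminal carbon of the triple bond. C7 bears a chain that ends in the ester group, a methylene away from the triple bond. Two bonds must form, C2-C9 and C6-C7, and C2-N4 drops to a single bond. A ring of five atoms closes, made of C2, N4, C6, C7 and C9, and the product has a double bond between C7 and C9.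

From there the forecaster went on to the barrier. It reasoned that the ylide would be electron-rich, with only a methyl group on nitrogen and a vinyl group on C2. It judged that the alkyne would be essentially unactivated, since the ester group could not conjugate with the triple bond across a methylene. The forecaster argued that two molecules becoming one would add an entropic penalty to the free energy barrier. It inferred its figure for the barrier from these points.

The forecaster then turned to the two new contacts. It thought that the open methylene end C6 would carry the larger share of the nucleophilic character. It expected C6-C7 to be the shorter contact at the saddle point, with C2-C9 somewhat longer. Both forming bonds should still be long, so the transition state would sit on the early side of the path.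

Each of those expectations needs a number. Is there a saddle point to speak of, and how many stages does the path take? The optimised structure has a single imaginary frequency of 359i cm-1, and along the path the bonds change in one stage.

How high is it, then? The terms have to be fixed before any height means anything: what follows is free energy (low modes after Grimme, 1 atm) at ωB97M-V/def2-TZVP on geometries from B3LYP-D3(BJ)/def2-SVP in the gas phase, with each barrier counted from the separated molecules, wherever nothing else is named. And how firm is any one height? Level after level on the same structures (the saddle point and the minima on both sides, from B3LYP-D3(BJ)/def2-SVP), the barrier in free energy (low modes after Grimme, 1 atm) above the separated molecules in the gas phase reads 13.2 kcal/mol at B3LYP-D3(BJ)/def2-SVP, 11.8 kcal/mol at B3LYP-D3(BJ)/6-31G(d), 12.8 kcal/mol at M06-2X/6-31G(d), 12.2 kcal/mol at PBE0-D3(BJ)/def2-SVP and 15.5 kcal/mol at ωB97M-V/def2-TZVP. The blind forecast of 21.0 kcal/mol for the barrier in free energy (low modes after Grimme, 1 atm) above the separated molecules at ωB97M-V/def2-TZVP//B3LYP-D3(BJ)/def2-SVP in the gas phase came out 5.5 kcal/mol too high. What does the step deliver at its far end? The step as a whole has a reaction energy that comes to -64.2 kcal/mol in free energy (low modes after Grimme, 1 atm) between the separate, relaxed molecules of the two sides at ωB97M-V/def2-TZVP//B3LYP-D3(BJ)/def2-SVP in the gas phase.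

What does reaching the saddle point cost each molecule? The electronic distortion energy of partner B at B3LYP-D3(BJ)/def2-SVP in the gas phase, 8.3 kcal/mol, is larger than that of partner A, 7.1 kcal/mol. Set against those costs stands an electronic interaction energy of -17.8 kcal/mol between the two distorted partners at the transition state at B3LYP-D3(BJ)/def2-SVP in the gas phase.

Now the geometry, one contact at a time. The saddle point shows C2-C9 measuring 2.46 Å at the transition state, against C2-C9 measuring 1.51 Å at the product end of the path. The blind forecast of 2.32 Å for C2-C9 at the transition state came out 0.14 Å too short, which counts as a hit. The other contact comes to C6-C7 measuring 2.38 Å, against C6-C7 measuring 1.51 Å at the product end of the path. On that distance: the blind forecast of 2.22 Å for C6-C7 at the transition state came out 0.16 Å too short. Set side by side, C6-C7 at the transition state, 2.38 Å, is shorter than C2-C9, 2.46 Å.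

Distances leave the bonding itself open, and that needs its own measure. Charges are IAO charges and bond orders are Wiberg bond orders in the IAO basis, at B3LYP-D3(BJ)/def2-SVP. The new contacts carry a C2-C9 bond order of 0.21 at the transition state and a C6-C7 bond order of 0.25. The bonds already in place show a C2-N4 bond order of 1.28, an N4-C6 bond order of 1.32 and a C9-C7 bond order of 2.59. Measured against the whole step, C2-C9 stands at 20% of its change in bond order, and C6-C7 stands at 24% of its change in bond order. Across the pair, the two forming bonds have made 22% of their change in bond order on average. As for the place of the saddle point on the path, the blind forecast that the transition state would be early holds: the saddle point is early.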